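A forecaster of this step could see the drawn structures and which bonds change, and it could see no number of the calculation. The reaction as drawn is `c1(C(=O)OCC)cn[nH]c1/N=[N+](\c1cncc[c:3]1[O-:8])[O-].C(=C)[CH2:5][Br:9]>>C(c1c([nH]nc1)/N=[N+](/[O-])c1[c:3]([O:8][CH2:5]C=C)ccnc1)(=O)OCC.[Br-:9]`. The change drawn is a halide displacement at carbon by an aryloxide. The substrate links a pyrazole ring that bears an ethyl ester to a pyridine ring through an azoxy group. O8 stands on C3 of the pyridine ring and bears a formal negative charge. In the allyl bromide, C5 is the methylene carbon that carries Br9. O8-C5 forms and C5-Br9 breaks, so the products are an allyl ether and bromide.

The forecaster pictured one backside displacement at C5. It reasoned that the barrier would be a climb out of a well bound by ion-dipole attraction. It thought that the charge on O8 would spread into the pyridine ring and on into the azoxy group. The forecaster concluded that O8 should be a weaker nucleophile than a simple phenoxide, and that this should raise the barrier. It argued that the adjacent alkene should lower the barrier, and that bromide should be a good leaving group. The forecaster judged that the barrier should exceed that of a simple phenoxide. It reasoned that a stabilised nucleophile should give a transition state somewhat late in oxygen bonding. It expected a fairly well developed O8-C5 bond and a substantially stretched C5-Br9 bond.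

Both geometries and energies were obtained with OrbMol v2 (a neural network potential). Gas-phase electronic energy is meant, counted from the two partners' complex, save where noted. How high is the climb? The calculation returns a barrier that comes to 21.2 kcal/mol. The blind guess of 16.0 kcal/mol for the barrier lay 5.2 kcal/mol too low. The path began from a single starting conformer.

The next question is the shape of the saddle point. The arrangement at C5 comes out with O8-C5-Br9 at 166° at the saddle point. GFN2-xTB supplied both the charges and the Wiberg bond orders. On this scheme, the substrate has given up charge at the transition state, and the allyl bromide has taken up charge at the saddle point. Around O8 and C5 the optimised structure shows a bond order of 0.35 for O8-C5 at the saddle, a bond order of 0.42 for C5-Br9 and a bond order of 1.34 for C3-O8.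

Now the lengths. For the bond that forms, the computed geometry has O8-C5 measuring 1.98 Å in the transition structure. The forecast of 2.00 Å for O8-C5 came out 0.02 Å too long. The finished ether has O8-C5 of length 1.44 Å at the product end. The breaking bond shows C5-Br9 measuring 1.97 Å at the reactant end of the path and C5-Br9 measuring 2.55 Å at the saddle. The forecast of 2.38 Å for C5-Br9 ended up 0.17 Å too short. The potential was built to copy ωB97M-V/def2-TZVPD.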